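`O=[C:4]([N:5]=[N+:9]=[N-:7])[c:8]1ccccc1Cl>>[N:7]#[N:9].O=[C:4]=[N:5][c:8]1ccccc1Cl`

`O=[C:4]([N:5]=[N+:9]=[N-:7])[c:8]1cccc(F)c1>>[N:7]#[N:9].O=[C:4]=[N:5][c:8]1cccc(F)c1`

One class holds both reactions shown: taken from left to right as drawn, either one is a Curtius rearrangement.

The two reactions differ in the aryl group alone: the 2-chlorophenyl member carries a 2-chlorophenyl ring where the 3-fluorophenyl member carries a 3-fluorophenyl ring. On the left-hand side of each reaction stands one molecule, an acyl azide, in which C4 bears the carbonyl oxygen, the ring through C8, and the azide chain of N5, N9 and N7. On the right-hand side stand two molecules: dinitrogen, made of N7 and N9, and an aryl isocyanate, in which N5 links C4 and C8. The same bonds change in both members. C8-N5 is a new bond; C8-C4 and N5-N9 break. C4-N5, a single bond on the left-hand side, rises to a double bond, and N9-N7 rises from a double to a triple bond. The ring atom C8 is itself an atom whose bonds change, and it ties the varied group to C4 on the left-hand side and to N5 on the right-hand side. The chlorine stands on the ring carbon next to C8; one ring carbon lies between C8 and the carbon bearing the fluorine.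

The reaction energies compared come from the single level B3LYP-D3(BJ)/def2-SVP, for the gas phase; either member's reaction energy is a difference between the separate, relaxed molecules of the two sides: right-hand side less left-hand side; which member has the lower, that is the more negative, reaction energy is said only for differences above 1.0 kcal/mol; reactants and products keep the structures optimised at B3LYP-D3(BJ)/def2-SVP, where their harmonic frequencies are computed as well; the zero-point-corrected energy of a molecule is its electronic energy together with what its harmonic vibrations hold at absolute zero. For the reaction energy in electronic energy the calculation returns -50.1 kcal/mol for the 2-chlorophenyl member and -44.2 kcal/mol for the 3-fluorophenyl member; the difference comes to 5.9 kcal/mol, and the lower value belongs to the 2-chlorophenyl member. The 2-chlorophenyl member has a reaction energy of -52.7 kcal/mol in the zero-point-corrected energy, the 3-fluorophenyl member one of -47.1 kcal/mol: a difference of 5.6 kcal/mol, and the 2-chlorophenyl member lies lower. Subtracting the 2-chlorophenyl member's reaction energy from the 3-fluorophenyl member's gives the energy of a formal exchange: the 3-fluorophenyl member's reaction forwards, the 2-chlorophenyl member's backwards. From electronic energy to the zero-point-corrected energy, -2.6 kcal/mol is the shift of the 2-chlorophenyl member's reaction energy and -2.9 kcal/mol that of the 3-fluorophenyl member's; the difference between the two changes by 0.3 kcal/mol, from +5.9 kcal/mol to +5.6 kcal/mol. Within the class (297 counted pairs from 203 reactions), one reaction energy shifts by 2.6 kcal/mol and a pair's difference by 0.1 kcal/mol (median sizes); in eight pairs out of ten the difference changes by 0.2 kcal/mol at most; ranking is possible in electronic energy for 148 pairs: in the zero-point-corrected energy the ranking comes out the same in 138, opposite in none, too close to call in 10; that count includes this pair. If the pair is a new one of this class, the difference in the zero-point-corrected energy can be put equal to the one in electronic energy, a rule that is off by 0.2 kcal/mol or less eight times out of ten; the lower member stays the lower in 138 of 148 pairs that can be ranked; for a single reaction energy the median shift is 2.6 kcal/mol, two times the difference's 0.1 kcal/mol or more; what is measured is the change of the kind of energy, not the error of the harmonic treatment. Carried over unchanged, this pair's difference would be off by 0.3 kcal/mol, outside the 0.2 kcal/mol allowed; the ranking is the same both times: the 2-chlorophenyl member lies lower in electronic energy and in the zero-point-corrected energy.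

How often such an estimate holds was counted on some computed cases of the class; for further cases it may hold less often.

The electronic reaction energies are better taken from ωB97M-V/def2-TZVP, which on the same geometries gives -59.1 kcal/mol for the 2-chlorophenyl member and -53.3 kcal/mol for the 3-fluorophenyl member.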